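Methyl, phenyl and trifluoromethyl groups are what the reacting atoms carry in `C[C:3]#[N+:5][N-:2]c1ccccc1.C[C:1]#[C:6]C(F)(F)F>>C[c:3]1[n:5][n:2](-c2ccccc2)[c:6](C(F)(F)F)[c:1]1C`. As drawn, from left to right, this step is a 1,3-dipolar cycloaddition of a nitrile imine to an alkyne. The nitrile imine `C[C:3]#[N+:5][N-:2]c1ccccc1` supplies a chain of three reacting atoms: C3, N5 and N2. C3 carries a methyl group and is joined to N5 by a triple bond. N5, the middle atom of the chain, carries no group of its own and bears the formal positive charge. N2 bears the formal negative charge and carries the phenyl group, attached through one ring carbon by a single bond. The alkyne `C[C:1]#[C:6]C(F)(F)F` supplies two reacting atoms, C1 and C6, joined by a triple bond. C1 carries a methyl group. C6 carries the trifluoromethyl group, whose three fluorine atoms stand on the carbon attached to C6 and on neither alkyne carbon. None of the reacting atoms bears a hydrogen. Two bonds form. The new bond C3-C1 links the methyl-bearing carbon of the nitrile imine to the methyl-bearing carbon of the alkyne. The new bond N2-C6 links the phenyl-bearing nitrogen to the trifluoromethyl-bearing carbon. No bond is drawn as breaking. C3-N5 and C1-C6, the two triple bonds of the reactants as drawn, stand in the product as bonds of the new ring. The product `C[c:3]1[n:5][n:2](-c2ccccc2)[c:6](C(F)(F)F)[c:1]1C` is a neutral molecule with a five-membered ring that holds two neighbouring nitrogen atoms and carries no formal charge. Going round this ring, the atoms run C3, N5, N2, C6, C1 and back to C3. Each group stays on the atom that carried it in the reactants. The two methyl-bearing carbons C3 and C1 are bonded neighbours in the ring, and C1 stands between C3 and C6. The phenyl group on N2 and the trifluoromethyl group on C6 sit on neighbouring ring atoms, while N5 stands in the ring with no group on it. At B3LYP-D3(BJ)/def2-SVP in the gas phase: electronic energies, counted from the complex of the two partners; a bond's progress is the share made of its change in Wiberg bond order between the path's two ends. 8.1 kcal/mol is the barrier, -99.9 kcal/mol the reaction energy. The saddle point in numbers: C3-C1 2.34 Å (bond order 0.21) and N2-C6 2.45 Å (bond order 0.16). The 149 steps of its class, computed alike, have a median of 15% for how far the two forming bonds have come at the saddle point, and eight of ten lie between 13% and 17%; here it is 15% on the mean: this step lies inside that span. Up to a reaction energy of -107.9 kcal/mol, their median, these steps make up the more downhill half, with saddle points at a median of 14%; the other half at 16%: 2 points apart, the more downhill half the less far along, but step by step the tie is weak (a correlation of +0.44 between reaction energy and progress; under +0.50): in this class the two halves do not part clearly; this step is of the less downhill half. From class to class: of the 87 classes computed alike, the third whose median reaction energies are the most downhill (-107.9 kcal/mol to -31.5 kcal/mol) has its classes' saddle points at a median of 27%, the middle third 39%, the third at the uphill end (-9.5 kcal/mol to +39.7 kcal/mol) 51%; this step's class, at -107.9 kcal/mol, is of the first third; for related steps textbooks know this direction, the more downhill the earlier the saddle point, as the Hammond postulate. Eight of ten or more of the steps of this step's class keep within 2 points of its median; allow for as much on a next step of the class.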